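`COc1ccc([C@H]2CCc3ccccc3[C:3]2=[O:5])c(OC)c1.[RuH:6]<-1<-2<-3<-4<-5<-6([N](S(=O)(c7ccc(cc7)C)=O)CC[NH2:1]1)<-[c]1(C)[cH]6[cH]5[c]2([cH]4[cH]31)C(C)C`

I start with what stays put. The dimethoxyphenyl group stays on its ring carbon. The fused benzene ring stays beside C3. The tosyl group stays on its nitrogen. Now I write out the step, a tetralone meeting a ruthenium hydride complex: `COc1ccc([C@H]2CCc3ccccc3[C:3]2=[O:5])c(OC)c1.[RuH:6]<-1<-2<-3<-4<-5<-6([N](S(=O)(c7ccc(cc7)C)=O)CC[NH2:1]1)<-[c]1(C)[cH]6[cH]5[c]2([cH]4[cH]31)C(C)C>>COc1ccc([C@H]2CCc3ccccc3[C@H:3]2[OH:5])c(OC)c1.[Ru:6]<-1<-2<-3<-4<-56(<-[c]7(C(C)C)[cH]1[cH]5[c]4(C)[cH]3[cH]27)[NH:1]CC[N]6S(c1ccc(C)cc1)(=O)=O`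

The step is the reduction of a carbonyl group by a ruthenium hydride and the amine bound beside it. The ligands on Ru6 at the start include cymene and a tosylated ethylenediamine. A neural network potential named OrbMol v2 gave both energies and geometries. As drawn, C3-H6 and O5-H1 form, and Ru6-H6 and N1-H1 break. This is a single step of the cycle, from a complex taken as already formed. At the start and at the end the two drawn molecules lie together as one complex.

The forecaster saw the drawing, the kind of step, the method and a note on the starting form, but no number. The forecaster read a stiff three-legged stool around Ru6, with H6 on Ru6 and H1 on N1 lying nearly parallel, and it judged this well suited to a six-membered transfer ring through Ru6, H6, C3, O5, H1 and N1. It reasoned that the tosyl group drew density from the neighbouring nitrogen, which made H1 more acidic and helped the amido product, while the hydride stayed strongly donating. It judged C3, a conjugated aryl ketone carbon crowded by the neighbouring carbon with the dimethoxyphenyl ring, less electrophilic than an aliphatic one, yet it expected only a modest barrier from a hydrogen-bonded encounter complex. It reasoned that the hydrogen bond from N1-H1 to O5 stabilised the developing alkoxide. It expected a concerted but asynchronous transfer, with the hydride moving first and the proton lagging. It reasoned that the lost carbonyl conjugation and metal-hydride bond roughly cancelled against the new carbon-hydrogen and oxygen-hydrogen bonds and a strong hydrogen bond from the alcohol to the amido nitrogen, and it judged the step slightly uphill.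

Now I check the geometry. C3-H6 is 1.25 Å at the saddle. The guess for C3-H6 in the transition structure, 1.50 Å, came out 0.25 Å too long. At the transition state Ru6-H6 stands at 1.89 Å. The forecast of 1.75 Å for Ru6-H6 in the transition structure came out 0.14 Å too short. At the transition state O5-H1 is 1.37 Å, and N1-H1 is 1.15 Å at the saddle point. Where does the hydride stand? The hydride still bridges metal and carbon at the transition state, nearer to carbon, while the proton is on the move. O5-C3 measures 1.32 Å at the saddle point, and Ru6-N1 reads 2.09 Å at the transition state. The angle Ru6-H6-C3 measures 145° in the transition state, and at the transition state the angle N1-H1-O5 comes to 163°. The aromatic ring on C3 points away from the ring ligand of Ru6, and the opposite arrangement was not computed. No bond lengths are given for the start and the end, as too few were checked.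

I take the energies next. OrbMol v2 imitates ωB97M-V/def2-TZVPD; a small network taught at this level on similar steps corrected the electronic energies. The electronic energies hold no zero-point energy, and a hydrogen moves in this step. Numbers mean gas-phase electronic energy, measured from the starting minimum. The path crosses a saddle point 20.0 kcal/mol above the start. The start is one located arrangement of the partners, in one conformer, which need not be the lowest. The guess for the barrier, 9.0 kcal/mol, lay 11.0 kcal/mol too low. The end lies 9.3 kcal/mol above the start. For the end minus the start the forecast came to 1.5 kcal/mol, 7.8 kcal/mol too low. That leaves 10.7 kcal/mol for the reverse step. The path runs through to the alcohol, and it is less sure that no ion pair, with the hydride alone moved, lies on the way behind a saddle point of its own.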